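How high is the barrier for this step? Begin with the drawing, which runs from the starting complex to the product: `[Pd:6]<-1([Br:3])([c:1]2c(N3CCN(C)CC3)nccc2)(<-[P:2](c2ccccc2)(c2ccccc2)c2ccccc2)<-[CH:5](=[CH2:4]1)C#N>>[Pd:6]<-12([Br:3])(<-[P:2](c3ccccc3)(c3ccccc3)c3ccccc3)<-[c:1]3([cH]1ccnc3N1CCN(C)CC1)[CH2:4][C@H:5]2C#N`. An arrow in the drawing shows a ligand atom that lends electrons to the metal, and arrows from neighbouring carbons stand for one side-on hold. In kind, the step is an insertion of an alkene into a bond between palladium and an aryl carbon.

The aryl ring bonded to Pd6 through C1 is a pyridine, with a methylpiperazine on the ring carbon next to C1, and the alkene C5-C4 carries a nitrile on C5. In the starting complex Pd6 holds triphenylphosphine and bromide. The origin of both energies and geometries is a neural network potential named OrbMol v2. As drawn, C1-C4 forms, Pd6-C4 breaks, Pd6-C1 loosens, Pd6-C5 tightens and C5-C4 drops from a double to a single bond. In the end drawing C4 sits between C1 and C5, and C5 keeps its nitrile and its bond to Pd6. At the start C1 stands across Pd6 from Br3, at the end C5 from P2, and no rearranged form was examined. At the start the alkene already lies in the plane of the other ligands, and the cost of turning it from an upright form is not counted. The ring that moved stays on Pd6 at the end, side-on through C1 and its neighbour.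

The forecaster saw the structures, the type of step, the method and a remark on the start, but no number. The forecaster took the alkene to be well placed beside C1, needing only a little rotation for C4 to reach it, and pictured a saddle point in which C1 slid from Pd6 towards C4 while C5 tightened onto the metal. It reasoned that the nitrile made the alkene a good acceptor, and that the electron-rich aryl ring, pushed further by the adjacent amine nitrogen, would shift readily to the unsubstituted end C4, leaving the metal on the carbon that bears the nitrile in a strong metal-alkyl bond. It added that the open end C4 suited a crowded aryl group. It judged that the piperazine ring turned the aryl ring out of the coordination plane, which already suited the shift, and that relief of crowding might offset some of the bulk. Bromide, donating strongly opposite C1 in a neutral complex, argued in its view for a middling barrier rather than a very low one. It counted the strong new carbon-carbon bond and a side-on contact filling the vacant site as reasons for a clearly downhill step. At the transition state it pictured a fairly early to central passage, with the ipso carbon still bound to Pd6 while it bridged, and the Pd6-C1 bond stretched only a little.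

Now follow the calculated path, starting with the bond that forms. In the first minimum C1-C4 is 2.70 Å, at the transition state 2.03 Å, in the second minimum 1.53 Å. C5-C4 is 1.35 Å in the first minimum, 1.42 Å in the transition state and 1.53 Å in the second minimum. Pd6-C1 passes from 2.03 Å in the first minimum to 2.10 Å in the transition state. In the first minimum Pd6-C4 is 2.38 Å, at the saddle point 2.39 Å, in the second minimum 2.70 Å. Pd6-C5 is 2.14 Å in the transition state and 2.06 Å in the second minimum. Pd6-P2 runs from 2.29 Å in the first minimum to 2.31 Å in the transition state and to 2.39 Å in the second minimum. OrbMol v2 aims to copy ωB97M-V/def2-TZVPD; a small network taught at that level on similar steps corrected its electronic energies. Pd6-Br3 runs from 2.52 Å through 2.47 Å at the saddle point to 2.44 Å. The measure is gas-phase electronic energy, from the starting minimum. The answer to the opening question is an activation barrier of 8.7 kcal/mol. The path began from one starting conformer. The step ends 12.2 kcal/mol below its start, which leaves a return barrier of 20.9 kcal/mol.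

Now for the verdicts. On the barrier the forecaster named 15.0 kcal/mol, which is 6.3 kcal/mol too high. On end minus start the forecaster named -15.0 kcal/mol, which is 2.8 kcal/mol too low. The guess of 2.02 Å for C1-C4 in the transition state ended up 0.01 Å too short, and the guess for Pd6-C1 at the transition state, 2.08 Å, lay 0.02 Å too short.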